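In `CC(=O)OC[C:3]1=[C:8](C)[CH2:7][S@@:9](=O)[O:6][CH2:2]1`, C3 bears an acetoxymethyl group and C8 bears a methyl group, and these two carbons share the ring double bond. C3 is also joined to the methylene carbon C2, and C8 to the methylene carbon C7. C2 is bonded to the ring oxygen O6, C7 to the sulfur S9, and S9 carries one further oxygen besides O6, so the molecule is a cyclic sulfinate ester with a six-membered ring. S9 is its one stereocentre.

The step in question is `CC(=O)OC[C:3]1=[C:8](C)[CH2:7][S@@:9](=O)[O:6][CH2:2]1>>CC(=O)OC[C:3]([C:8](C)=[CH2:7])=[CH2:2].O=[S:9]=[O:6]`. In it C7-S9 and C2-O6 break, O6 stays on S9 as O6-S9 rises to a double bond, C3-C2 and C7-C8 each rise to a double bond, and C8-C3 drops to a single bond. The products are `[CH2:7]=[C:8](C)[C:3](=[CH2:2])COC(C)=O`, a butadiene with the acetoxymethyl and methyl groups on its inner carbons C3 and C8, and sulfur dioxide, `O=[S:9]=[O:6]`. The same two bonds break on a second path, which is drawn from `CC(=O)OC[C:3]1=[C:8](C)[CH2:7][S@:9](=O)[O:6][CH2:2]1`, the mirror image at S9. The hand drawn is arbitrary, and either enantiomer can take either path. The path drawn from `CC(=O)OCC1=C(C)C[S@@](=O)OC1` carries the name endo and the path drawn from `CC(=O)OCC1=C(C)C[S@](=O)OC1` the name exo, and on each the reacting atoms form a ring of six atoms at the transition state.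

The forecaster reasoned that the two reactants would have the same energy, and that the whole difference would lie in the transition states. The forecaster argued that in the endo arrangement the sulfinyl oxygen would overlap with the developing pi orbitals at C3 and C8. It judged that this overlap would stabilize the endo transition state. It thought that the exo arrangement would leave the sulfinyl oxygen remote from the carbon framework and would give less stabilization. The groups on C3 and C8 should lower both barriers alike and should hardly discriminate between the paths. The forecaster expected that the endo path would have the lower barrier. It reasoned that the polar sulfur-oxygen bond would overlap weakly and would keep the gap between the two barriers within bounds.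

What follows is electronic energy at ωB97M-V/def2-TZVP on geometries from B3LYP-D3(BJ)/def2-SVP in the gas phase, with each barrier counted from the reactant at its lowest located minimum, wherever nothing else is named. On the order of the two paths, the blind forecast that the endo path would have the lower barrier holds: the barrier in electronic energy above the reactant at its lowest located minimum at ωB97M-V/def2-TZVP//B3LYP-D3(BJ)/def2-SVP in the gas phase on the exo path, 24.9 kcal/mol, is higher than that on the endo path, 22.3 kcal/mol. The blind forecast of 2.0 kcal/mol for the gap by which the endo path would lie below the other, both barriers taken in electronic energy above the reactant at its lowest located minimum at ωB97M-V/def2-TZVP//B3LYP-D3(BJ)/def2-SVP in the gas phase, came out 0.6 kcal/mol too small, which counts as a hit.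

The geometry of the two saddle points comes next. The optimised structures have C7-S9 at 2.24 Å and C2-O6 at 1.98 Å at the endo transition state, against C7-S9 at 2.29 Å and C2-O6 at 1.98 Å at the exo transition state. The transition state is central in both paths. In the calculation, the endo path is favoured over the exo path, of the paths computed, and the barrier in electronic energy above the reactant at its lowest located minimum at ωB97M-V/def2-TZVP//B3LYP-D3(BJ)/def2-SVP in the gas phase of the endo path lies 2.6 kcal/mol below that of the exo path.

Now the carbon-sulfur distance, path against path. C7-S9 at the endo transition state, 2.24 Å, is shorter than that bond at the exo transition state, 2.29 Å. The charges are IAO charges and the bond orders are of Wiberg's kind, in the IAO basis, at B3LYP-D3(BJ)/def2-SVP. For the other distance and the charges, the two paths are about the same in the C2-O6 distance, the charge on C7, the charge on C2, the charge on O6 and the charge on S9, all at the transition state.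

Next comes the energy of the whole step. The reaction energy in electronic energy between the separate, relaxed molecules of the two sides at ωB97M-V/def2-TZVP//B3LYP-D3(BJ)/def2-SVP in the gas phase on the exo path, 9.8 kcal/mol, and that on the endo path, 9.8 kcal/mol, are about the same. One further pair of barriers remains. The barrier in electronic energy above the reactant at its lowest located minimum at B3LYP-D3(BJ)/def2-SVP in the gas phase on the exo path, 19.9 kcal/mol, and that on the endo path, 19.9 kcal/mol, are about the same.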